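Start with what you can read off the structures as drawn, the groups that sit on and next to the reacting atoms: `CO[c:3]1[cH:9][cH:1]oc(=O)[cH:6]1.CS[C:7]#[C:4]C>>CO[C:3]1=[CH:9][C@H:1]2OC(=O)[C@@H:6]1[C:7](SC)=[C:4]2C`. The step drawn here, read from left to right, is a Diels-Alder reaction of a 2-pyrone with an alkyne.

What does the pyrone offer? Its ring holds six atoms: C3, C9, C1, a ring oxygen, a carbonyl carbon and C6. C3 carries the methoxy group. C1 carries a hydrogen and is bonded to the ring oxygen. C6 carries a hydrogen and is bonded to the carbonyl carbon, so the ester group of the ring links C1 and C6. C9 carries a hydrogen and stands between C3 and C1. Written with localised bonds, the ring has double bonds at C6-C3 and C9-C1, joined by the single bond C3-C9. And the alkyne? Its triple bond is C7-C4. C7 carries the methylthio group through sulfur, and C4 carries a methyl group.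

Which bonds change? Two bonds form, C6-C7 and C1-C4. The ends of the diene, C6 and C1, each take one alkyne carbon: the sulfur-bearing C7 bonds to C6, beside the carbonyl carbon, and the methyl-bearing C4 bonds to C1, beside the ring oxygen. Inside the pyrone ring, C6-C3 drops to a single bond, C9-C1 drops to a single bond, and C3-C9 rises to a double bond. C7-C4 changes from a triple bond to a double bond.

What is new in the product? A six-membered carbon ring, made of C1, C9, C3, C6, C7 and C4, is bridged across C1 and C6 by the ester group. C1 and C6 each keep their hydrogen and now have four single bonds.

B3LYP-D3(BJ)/def2-SVP, gas phase, for energies, geometries and harmonic frequencies alike; in this class two molecules meet at the saddle point, and both barriers count from the separated molecules. Added here is the change in zero-point energy, the energy that a molecule's vibrations keep even at absolute zero. This reaction's barrier: 22.1 kcal/mol in electronic energy, 23.0 kcal/mol with zero-point energy; the correction is +0.9 kcal/mol. In the 157 reactions counted for this class the median correction is +0.7 kcal/mol, four in five from +0.5 kcal/mol to +1.0 kcal/mol. Adding 0.7 kcal/mol to the electronic barrier of each of these reactions gave the one with zero-point energy to within 0.3 kcal/mol in at least four cases in five: the margin to keep. Here: 22.1 kcal/mol plus 0.7 kcal/mol makes 22.8 kcal/mol, against 23.0 kcal/mol computed: 0.2 kcal/mol apart, inside the margin.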